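Reacting atoms in `CN(C1CCN(CC1)CCn1nc(c2c1ncnc2N)-c1c[c:3]c(N(C(OC(C)(C)C)=O)C[CH:2]=[CH2:7])c(O)c1)C>>C1CN(CCC1N(C)C)CCn1nc(c2c(N)ncnc21)-c1c[c:3]2c(N(C(=O)OC(C)(C)C)C[CH:2][CH2:7]2)c(c1)O`: C3 is an aryl radical carbon, and the ring carbon next to it bears a nitrogen. That nitrogen carries a tert-butyl carbamate group and the allyl group, whose double bond is C7-C2, with C7 the terminal methylene carbon and C2 the internal carbon. On its other side, the nitrogen-bearing ring carbon has a hydroxyl-bearing ring carbon as neighbour. The fused heteroaryl group with its amine side chain is bonded to the ring carbon para to the nitrogen-bearing one.

Now the bonds, straight from the drawing. C7-C3 forms, and C7-C2 falls to a single bond. In the product the unpaired electron stands on C2. As drawn, the step is a six-membered ring closure by an aryl radical on an allyl group.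

Open for me: how long is C7-C3 at the transition state, and how long is C7-C2 there? The transition state has C7-C3 measuring 2.31 Å at the transition state and a C7-C2 distance of 1.35 Å at the saddle point. For comparison, the two outer structures have C7-C2 measuring 1.32 Å at the start of the path and a C7-C2 distance of 1.49 Å at the path's end. The new bond comes out with C7-C3 at 1.51 Å at the end of the path.

Next, the energies: how high is the barrier, and where does the step finish? Note on conventions: barriers count from the starting minimum, as gas-phase free energy (298 K and 1 atm, Grimme's treatment of low modes). A neural network potential named OrbMol v2 supplied both energies and geometries. The computation returns a 5.3 kcal/mol barrier. For the whole step it has a -37.6 kcal/mol reaction energy from start to end of the path. The path was traced from a single initial conformer. The potential approximates ωB97M-V with def2-TZVPD.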